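Let us begin with what you can read straight off the two drawings. The first molecule is `C[Si](C)(C)[CH:9]=[N+:8]=[N-:4]`: C9 bears one hydrogen and the trimethylsilyl group, it is double-bonded to N8, and N8 is double-bonded to the end nitrogen N4. As drawn, N8 has the positive formal charge and N4 the negative one. The second molecule is `C[C:3]#[C:7]Br`: a triple bond between C3 and C7, with a methyl group on C3 and the bromine on C7. The two ends of the triple bond are different, and the two ends of the three-atom chain, C9 and N4, are different as well.

What follows from that? There are two ways to lay the one molecule against the other. In the bromo-bearing carbon at nitrogen path, C9-C3 forms and N4-C7 forms, and the ring you get is `CC1=C(Br)N=N[C@@H]1[Si](C)(C)C`. Written out with labels, this is `C[Si](C)(C)[CH:9]=[N+:8]=[N-:4].C[C:3]#[C:7]Br>>C[Si](C)(C)[C@H:9]1[N:8]=[N:4][C:7](Br)=[C:3]1C`. In the bromo-bearing carbon at carbon path, C9-C7 forms and N4-C3 forms, which leads to `C[C:3]1=[C:7](Br)[C@@H:9]([Si](C)(C)C)[N:8]=[N:4]1`. In each product the silyl group stays on C9, and the bromine and the methyl group sit on the two carbons of the ring double bond. In both paths the reacting atoms form a ring of five atoms at the transition state.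

Here are the open questions. Where along the way does each saddle point lie? How evenly do the bond changes proceed in each? How is the charge spread over the reacting atoms? And how high is each barrier?

A word on the measures that we need: the bond orders are of Wiberg's kind, in the IAO basis and the charges are IAO charges, at B3LYP-D3(BJ)/def2-SVP. As for the position of the saddle points, the transition state is early in both paths. What do the two have in common beyond that? Here the two paths are about the same in the mean share of their change in bond order that the two forming bonds have made and the charge on C9, all at the transition state.

Now to what sets them apart. Take the bromo-bearing carbon at nitrogen path and look at the atoms that make the new contacts. Its saddle point carries -0.10 e on N4 at the transition state of the bromo-bearing carbon at nitrogen path, -0.07 e on C3 and -0.23 e on C7. Turn to the bromo-bearing carbon at carbon path and read the same three atoms. There you find -0.12 e on N4 at the transition state of the bromo-bearing carbon at carbon path, -0.22 e on C7 and -0.07 e on C3. How evenly do the bond changes run? On that measure, the synchronicity at the transition state of the bromo-bearing carbon at nitrogen path, 0.89, is larger than that at the transition state of the bromo-bearing carbon at carbon path, 0.81.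

Now you need energies, and you need to know how they are counted: energies are given in electronic energy at ωB97M-V/def2-TZVP//B3LYP-D3(BJ)/def2-SVP in the gas phase, unless something else is named, and a barrier is counted from the separated molecules. What does ring closure give back? The bromo-bearing carbon at nitrogen product comes with a reaction energy on the bromo-bearing carbon at nitrogen path of -61.0 kcal/mol in electronic energy between the separate, relaxed molecules of the two sides at ωB97M-V/def2-TZVP//B3LYP-D3(BJ)/def2-SVP in the gas phase. The other ring has a reaction energy on the bromo-bearing carbon at carbon path of -62.0 kcal/mol in electronic energy between the separate, relaxed molecules of the two sides at ωB97M-V/def2-TZVP//B3LYP-D3(BJ)/def2-SVP in the gas phase.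

And the barriers, from the common zero? In the calculation, going from the bromo-bearing carbon at carbon path to the bromo-bearing carbon at nitrogen path raises the barrier in electronic energy above the separated molecules at ωB97M-V/def2-TZVP//B3LYP-D3(BJ)/def2-SVP in the gas phase by 2.1 kcal/mol, from 17.7 kcal/mol to 19.8 kcal/mol. The verdict is then that the bromo-bearing carbon at carbon path is favoured over the bromo-bearing carbon at nitrogen path, of the paths computed. You may also ask what the two saddle points come to at the level of the geometries themselves: there the barrier in electronic energy above the separated molecules at B3LYP-D3(BJ)/def2-SVP in the gas phase on the bromo-bearing carbon at carbon path, 12.7 kcal/mol, is lower than that on the bromo-bearing carbon at nitrogen path, 15.7 kcal/mol.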